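Question: in the step `C[C:3](C)=[N:1][CH:4]=[C:8]=N>>[H]/N=[C:8]1\[CH:4]=[N:1][C:3]1(C)C`, which of C3-C8, C4-C8, C4-N1 and C3-N1 has to be made, and which changes its order? Sorted by what happens to the bonds, this step stands with steps that start from one molecule, from a public data set, recomputed alike, in which likewise a carbon-carbon bond forms, a carbon-nitrogen single bond becomes a double bond, a carbon-carbon double bond becomes a single bond and a carbon-nitrogen double bond becomes a single bond. Of a structure only the changing bonds, and which of them have an atom in common, decide on membership; 10 non-hydrogen atoms is the largest member's size.

C3-C8 forms, joining two atoms that have N1 and C4 between them in the reactant. C4-C8 drops to a single bond, C4-N1 rises to a double bond and C3-N1 drops to a single bond. No bond breaks outright. The reactant is an open chain of five atoms: C3, N1, C4, C8 and a terminal nitrogen that carries one hydrogen. C3 bears two methyl groups and is doubly bonded to N1. N1 is singly bonded to C4, which bears one hydrogen. C4 is doubly bonded to C8, and C8 is doubly bonded to the terminal nitrogen, so C8 carries two double bonds and no hydrogen. The product is a four-membered ring of C3, N1, C4 and C8. In it C3, now bonded to C8, has its two methyl groups and no hydrogen, and C8 holds the terminal nitrogen by a double bond outside the ring.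

Electronic energies in the gas phase, barriers from the minimum at the reactant end of the path; both levels on geometries from B3LYP-D3(BJ)/def2-SVP. The barrier of this step: 38.6 kcal/mol at B3LYP-D3(BJ)/def2-SVP; 38.9 kcal/mol at ωB97M-V/def2-TZVP; the move, +0.3 kcal/mol. In its class, 289 steps computed alike, the same change comes to -0.8 kcal/mol in the median and to between -3.4 kcal/mol and +0.7 kcal/mol in eight of ten: this step lies inside that span. The class's median move, -0.8 kcal/mol, is smaller than the allowance, so it is the allowance that counts; the barrier at ωB97M-V/def2-TZVP of a next step computed alike is estimated by its barrier at B3LYP-D3(BJ)/def2-SVP with the class's median added, give or take 2.6 kcal/mol: eight of ten or more of the counted steps lay inside. If nothing is added, this step's barrier at B3LYP-D3(BJ)/def2-SVP is 0.3 kcal/mol off the one at ωB97M-V/def2-TZVP; the class's median added gives a sum of 37.8 kcal/mol, 1.1 kcal/mol away: within the allowance; on this step the median added makes the miss larger, not smaller. This step belongs to the 289 steps counted.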